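`O=[C:2]1[O:5][C@@H:10]2[CH:11]=[CH:9][C@@:3]1(Cl)[CH:8]=[C:7]2c1cccs1`

Chlorine sits on C3, and a thienyl group, joined through the thiophene carbon next to sulfur, sits on C7, the neighbour of C10, in the reaction as drawn: `O=[C:2]1[O:5][C@@H:10]2[CH:11]=[CH:9][C@@:3]1(Cl)[CH:8]=[C:7]2c1cccs1>>O=[C:2]=[O:5].Cl[c:3]1[cH:9][cH:11][cH:10][c:7](-c2cccs2)[cH:8]1`. As drawn, from left to right, this step is a retro-Diels-Alder loss of carbon dioxide from the bicyclic adduct of a 2-pyrone and an alkyne. The reactant, `O=[C:2]1[O:5][C@@H:10]2[CH:11]=[CH:9][C@@:3]1(Cl)[CH:8]=[C:7]2c1cccs1`, is a bicycle in which three bridges of two atoms each join two bridgehead carbons. C3 and C10 are those bridgeheads. Besides chlorine, C3 is bonded to the carbonyl carbon C2, to C8 and to C9. C10 carries one hydrogen and is bonded to the ester oxygen O5, to C7 and to C11. C2 and O5 form the ester bridge, C9 and C11 form a bridge with a double bond between two carbons that each carry one hydrogen, and C8 and C7 form the other alkene bridge, with one hydrogen on C8. Two molecules stand on the product side. One is carbon dioxide, `O=[C:2]=[O:5]`, which holds C2 and O5. The other is `Cl[c:3]1[cH:9][cH:11][cH:10][c:7](-c2cccs2)[cH:8]1`, a benzene ring with chlorine on C3 and the thienyl group on C7, and with C8 between those two carbons. Two bonds break: C3-C2 and C10-O5. No pair of atoms is joined on the product side that is unjoined in the reactant. O5-C2 rises to a double bond. C9-C11 and C8-C7 are drawn double in the reactant, C3-C9, C3-C8, C11-C10 and C10-C7 are drawn single, and in the product each of them is a bond of the benzene ring. All energies are electronic energies in the gas phase; a reaction energy is the difference between the separate, relaxed molecules of the two sides; only the level of the energy changes: the geometries are those of B3LYP-D3(BJ)/def2-SVP. The reaction energy of this step is -50.8 kcal/mol at B3LYP-D3(BJ)/def2-SVP, -46.9 kcal/mol at ωB97M-V/def2-TZVP: the reaction energy shifts by +3.9 kcal/mol. Over 367 counted steps of this class, shifts run from +3.0 kcal/mol to +4.4 kcal/mol in eight cases of ten, with a median of +3.6 kcal/mol; this step is among those counted and lies inside that span. On a further step of the class, the reaction energy at ωB97M-V/def2-TZVP is estimated as the one at B3LYP-D3(BJ)/def2-SVP plus 3.6 kcal/mol, give or take 0.8 kcal/mol, that span's farthest reach from its median; the margin is on the shift between the two levels alone, not on how accurate either level is. Applied to this step, the rule turns -50.8 kcal/mol into -47.2 kcal/mol (plus 3.6 kcal/mol); at ωB97M-V/def2-TZVP the calculation gives -46.9 kcal/mol; 0.3 kcal/mol apart, inside the margin.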